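`C[C@@H:8]1[CH:5]=[C:4](C2CCC2)[CH2:7][C:9](=O)[O:2]1`

When the six-membered ring of this lactone sheds carbon dioxide, which alkene does the breaking ring give, and how high does each way there lie? The ring holds O2, C9, C7, C4, C5 and C8. C9 bears the carbonyl oxygen and is bonded to O2, and this ester link lies inside the ring. A double bond joins C4 and C5, C4 carries a cyclobutyl group, and C8 carries a methyl group. The starting structure is drawn as `C[C@@H:8]1[CH:5]=[C:4](C2CCC2)[CH2:7][C:9](=O)[O:2]1` for the Z-alkene path and as `C[C@H:8]1[CH:5]=[C:4](C2CCC2)[CH2:7][C:9](=O)[O:2]1` for the E-alkene path, and the two drawings differ in the configuration at C8 alone. They are mirror images, and either enantiomer can take either path. The two reactions are `C[C@@H:8]1[CH:5]=[C:4](C2CCC2)[CH2:7][C:9](=O)[O:2]1>>C/[CH:8]=[CH:5]\[C:4](C1CCC1)=[CH2:7].O=[C:9]=[O:2]` and `C[C@H:8]1[CH:5]=[C:4](C2CCC2)[CH2:7][C:9](=O)[O:2]1>>C/[CH:8]=[CH:5]/[C:4](C1CCC1)=[CH2:7].O=[C:9]=[O:2]`.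

The bonds that change are the same on both paths. C7-C9 breaks and C8-O2 breaks. C9 and O2 are neighbours in the ring, each gives up one ring bond, and the pair leaves with the carbonyl oxygen as carbon dioxide. O2-C9 rises to a double bond. C7-C4 rises to a double bond, C5-C8 rises to a double bond, and C4-C5 drops to a single bond. C7 keeps its two hydrogens and becomes the methylene end of the product chain. C8 keeps its methyl group and becomes the other end. What separates the paths is the name of the alkene: `C=C(/C=C\C)C1CCC1` is the Z-alkene and `C=C(/C=C/C)C1CCC1` is the E-alkene, each formed beside carbon dioxide.

Three questions stand open. How long are the two breaking bonds at each transition state? Which of the two has come further on each path? How high is each barrier above the common starting point?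

By bond order is meant the Wiberg bond order in the IAO basis, by charge the IAO charge, at B3LYP-D3(BJ)/def2-SVP. Taking the paths in turn, the optimised structure shows lengths of 1.73 Å for C7-C9 and 2.30 Å for C8-O2 at the Z-alkene transition state. Which of the two breaking bonds has travelled further here? At the Z-alkene transition state, C8-O2 is further along than C7-C9. Its rival shows lengths of 1.71 Å for C7-C9 and 2.24 Å for C8-O2 at the E-alkene transition state. And at this structure? At the E-alkene transition state, C8-O2 is further along than C7-C9.

How high do these two structures lie? Barriers are counted from the reactant at its lowest located minimum; unless something else is named they are given in electronic energy, in the gas phase, at ωB97M-V/def2-TZVP//B3LYP-D3(BJ)/def2-SVP. In the calculation, from the E-alkene path to the Z-alkene path the barrier in electronic energy above the reactant at its lowest located minimum at ωB97M-V/def2-TZVP//B3LYP-D3(BJ)/def2-SVP in the gas phase goes up by 8.7 kcal/mol, from 38.4 kcal/mol to 47.1 kcal/mol. The E-alkene path is favoured over the Z-alkene path, of the paths computed.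

Where do the two transition states differ? The carbon-oxygen bond is the place to look, and here C8-O2 at the E-alkene transition state, 2.24 Å, is shorter than that bond at the Z-alkene transition state, 2.30 Å. How far along its path does each structure stand? The transition state is central in both paths. For the carbon-carbon distance and the charges on the reacting atoms, the two paths are about the same in the C7-C9 distance, the charge on C7, the charge on C8, the charge on O2 and the charge on C9, all at the transition state.

What of the two sides of the reaction, with the alkene and carbon dioxide apart from each other? The reaction energy in electronic energy between the separate, relaxed molecules of the two sides at ωB97M-V/def2-TZVP//B3LYP-D3(BJ)/def2-SVP in the gas phase on the Z-alkene path, 7.1 kcal/mol, is higher than that on the E-alkene path, 4.1 kcal/mol. One further comparison of the barriers remains: the barrier in electronic energy above the reactant at its lowest located minimum at B3LYP-D3(BJ)/def2-SVP in the gas phase on the E-alkene path, 33.0 kcal/mol, is lower than that on the Z-alkene path, 40.6 kcal/mol.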